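How much does the barrier of this step differ from one level of theory to another?

Start with the ring of atoms in which the bonds change: at the saddle point of `C=CC[N:5]=[N+:3]=[N-:9].C/[CH:4]=[CH:1]/[N+](=O)[O-]>>C=CC[N:5]1[N:3]=[N:9][C@@H:4](C)[C@@H:1]1[N+](=O)[O-]`, the reacting atoms N5, N3, N9, C4 and C1 form a ring of five atoms. On the left, N5 is the azide nitrogen that carries the allyl group, N9 is the terminal nitrogen, and N3 stands between them. In the other molecule, C1 carries the nitro group and C4 carries the methyl group. Two bonds form, N5-C1 and N9-C4. C1-C4 drops to a single bond, and so does N5-N3. The step drawn here, read from left to right, is a 1,3-dipolar cycloaddition of an azide to an alkene.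

The saddle point and the minima on both sides were optimised at B3LYP-D3(BJ)/def2-SVP. Each other level is a single point on those same structures. How high does the saddle point stand at each level? How far does the number shift on going from the geometry's own level to another one? Unless something else is named, barriers are counted from the separated molecules and given in electronic energy, in the gas phase, at B3LYP-D3(BJ)/def2-SVP.

Let us take the shifts before the barriers. Two of the other levels open with the same functional's name as the geometry's level, and they come first. From B3LYP-D3(BJ)/def2-SVP to B3LYP/6-31G(d)//B3LYP-D3(BJ)/def2-SVP the barrier, counted from the separated molecules, rises by 8.9 kcal/mol (this shift includes the effect of dropping the dispersion correction); both barriers are in electronic energy in the gas phase. Next, from B3LYP-D3(BJ)/def2-SVP to B3LYP-D3(BJ)/def2-TZVP//B3LYP-D3(BJ)/def2-SVP the barrier, counted from the separated molecules, rises by 6.3 kcal/mol; both barriers are in electronic energy in the gas phase. Two levels with other names remain. For the first of them, from B3LYP-D3(BJ)/def2-SVP to M06-2X/6-311+G(d,p)//B3LYP-D3(BJ)/def2-SVP the barrier, counted from the separated molecules, rises by 5.6 kcal/mol; both barriers are in electronic energy in the gas phase. For the second, from B3LYP-D3(BJ)/def2-SVP to PBE0-D3(BJ)/def2-TZVP//B3LYP-D3(BJ)/def2-SVP the barrier, counted from the separated molecules, rises by 4.9 kcal/mol; both barriers are in electronic energy in the gas phase.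

What height does the saddle point have at each level, then? In the calculation, one set of structures, the saddle point and the minima on both sides as optimised at B3LYP-D3(BJ)/def2-SVP, gives a barrier in electronic energy above the separated molecules in the gas phase of 11.5 kcal/mol at B3LYP-D3(BJ)/def2-SVP, 20.4 kcal/mol at B3LYP/6-31G(d), 17.8 kcal/mol at B3LYP-D3(BJ)/def2-TZVP, 17.1 kcal/mol at M06-2X/6-311+G(d,p) and 16.4 kcal/mol at PBE0-D3(BJ)/def2-TZVP.

Now look at the two ends of the step, the separated reactants on one side and the ring product on the other. What energy lies between them? The geometry's own level assigns the step a reaction energy of -30.2 kcal/mol in electronic energy between the separate, relaxed molecules of the two sides at B3LYP-D3(BJ)/def2-SVP in the gas phase. The first single point brings a reaction energy of -23.5 kcal/mol in electronic energy between the separate, relaxed molecules of the two sides at B3LYP/6-31G(d)//B3LYP-D3(BJ)/def2-SVP in the gas phase. The second brings a reaction energy of -23.0 kcal/mol in electronic energy between the separate, relaxed molecules of the two sides at B3LYP-D3(BJ)/def2-TZVP//B3LYP-D3(BJ)/def2-SVP in the gas phase. Then comes a reaction energy of -34.2 kcal/mol in electronic energy between the separate, relaxed molecules of the two sides at M06-2X/6-311+G(d,p)//B3LYP-D3(BJ)/def2-SVP in the gas phase. The series closes with a reaction energy of -32.2 kcal/mol in electronic energy between the separate, relaxed molecules of the two sides at PBE0-D3(BJ)/def2-TZVP//B3LYP-D3(BJ)/def2-SVP in the gas phase.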